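Notes to self on `CC[CH:8]([OH:9])[CH2:5]C.[H]/[N:1]=[N:3]/[H]>>CC[CH:8]=[O:9].C[CH2:5][NH:3][NH2:1]`. On seeing the structures, the forecaster thought of the hydrogen transfers that a diazene takes part in, with the difference that one of the two migrating groups would be a saturated alkyl carbon. The forecaster reasoned that moving such a carbon between two centres should be harder than moving a hydrogen. It reasoned that C5 would have poor overlap to both C8 and N3. It expected nothing next to C5 to stabilise it. The forecaster concluded that the alkyl migration should keep the barrier high.

For the geometry, the forecaster pictured H9 as largely handed over from O9 to N1, and it guessed the new bond to nitrogen would be stretched beyond a finished one. It argued that O9 would take on alkoxide character as H9 left, and that this should push C5 off C8. It also thought that protonation at N1 should make N3 a better acceptor. C5 was expected to sit between its two partners, with a long forming contact to N3. With both carbon contacts stretched, the forecaster judged that the transition state would be central.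

What I can read off the drawings myself: the reactants are the alcohol `CC[CH:8]([OH:9])[CH2:5]C` and the diazene `[H]/[N:1]=[N:3]/[H]`, the products `CC[CH:8]=[O:9]` and `C[CH2:5][NH:3][NH2:1]`. N1-H9 forms and C5-N3 forms. H9-O9 breaks and C5-C8 breaks. C8-O9 rises to a double bond, and N3-N1 drops to a single bond. At the saddle point the reacting atoms make a ring of six.

The RGD1 data set reports no path followed from this saddle point at a DFT level; it assigned the saddle point to this reaction with a trained classifier. The saddle point and the energies are the set's: electronic energies at B3LYP-D3/TZVP in the gas phase, each side as the set optimised it, each molecule on its own. Ours, at B3LYP-D3(BJ)/def2-SVP on the set's geometries, are the bond orders (Wiberg, IAO basis) and the IAO charges.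

Bond to hydrogen on the nitrogen side: the optimised saddle point has N1-H9 at 1.09 Å at the transition state. The forecast of 1.20 Å for N1-H9 came out 0.11 Å too long, which counts as a hit. Its partner on the oxygen side shows H9-O9 at 1.45 Å, with a bond order of 0.22 for H9-O9.

Now the carbon that changes hands. The calculation finds C5-N3 at 2.45 Å. On that contact: the forecast of 2.10 Å for C5-N3 came out 0.35 Å too short. The bond that C5 gives up stands as C5-C8 at 2.21 Å, and the bond order of H9-O9 at the transition state, 0.22, is smaller than that of C5-C8, 0.45.

The two bonds that only change order come with a bond order of 1.44 for C8-O9 at the transition state and a bond order of 1.56 for N3-N1.

How far has each bond come? For the two forming bonds: N1-H9 has made 72% of its change in bond order, and C5-N3 has made 30% of its change in bond order. For the two breaking ones: H9-O9 has made 74% of its change in bond order, and C5-C8 has made 54% of its change in bond order. Worth noting for the carbon: at the transition state, C5-N3 is less advanced than C5-C8. Averaged out, on average the four forming and breaking bonds stand at 58% of their change in bond order at the transition state. The same bond orders give a synchronicity of 0.82 at the transition state. As for where the saddle point sits between the two sides, the blind forecast that the transition state would be central holds: this is a central transition state.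

Energies to finish. Between the two sides there is a reaction energy of -12.7 kcal/mol. For the way back, the data give a reverse barrier above the separate products that comes to 64.5 kcal/mol. In the forward direction the computed result is a 51.7 kcal/mol barrier above the separate reactants. The blind forecast of 60.0 kcal/mol for the barrier came out 8.3 kcal/mol too high. A second calculation, at the more reliable ωB97M-V/def2-TZVP//B3LYP-D3(BJ)/def2-SVP and with each molecule at its lowest located minimum, gives this step a forward barrier of 70.5 kcal/mol and a reaction energy of -4.3 kcal/mol.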